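The case is one nickel alkyl: `[Ni:2]([Br:4])(<-[P:3](C1CCCCC1)(c1ccccc1-c1c(OC)cccc1OC)C1CCCCC1)[CH2:6][CH2:5]c1c(Cl)cc(-n2c(O)c3c(CSC3)n2)cc1>>[NiH:2]<-1([Br:4])(<-[P:3](C2CCCCC2)(c2ccccc2-c2c(cccc2OC)OC)C2CCCCC2)<-[CH2:6]=[CH:5]1c1c(cc(-n2c(O)c3c(n2)CSC3)cc1)Cl`. As the drawing has it, Ni2-H5 forms, and C5-H5 breaks; C5 joins Ni2 as part of the bound alkene. What happens here is the loss of a beta hydrogen from a nickel alkyl to the metal. Nickel holds the alkyl chain through C6, and C5 bears H5 and an aryl ring, with a chlorine on the ring carbon beside the point of attachment and a hydroxypyrazole, fused to a sulfur-containing ring, at the far carbon. The ligands of Ni2 at the start include a dimethoxybiphenylyl dicyclohexylphosphine and bromide. Energies and coordinates are those of OrbMol v2, which is a neural network potential. At the start H5 and C5 are held by Ni2 in an agostic contact, which the drawing omits.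

The forecaster saw the drawing, the kind of step, the method and a note on the starting form, but no number. The forecaster reasoned that the C5-H5 bond already sat on nickel, so that no ligand had to leave and the main expense lay in stretching a weakened bond. It held C6 opposite P3 to be a strained arrangement, with alkyl and phosphine competing across the metal, and it saw relief in turning C6 into part of a weaker alkene donor. A hydride opposite the bromide seemed a comfortable end, in a square planar product. The aryl on C5 was judged to stabilise the transition region, its chlorine limiting the gain by twisting the ring, while the electron-poor ring made the alkene a reasonable acceptor of back-donation. The phosphine's dimethoxybiphenyl arm was thought to crowd the product only slightly, and the remote heterocycle to do almost nothing. From this it inferred a small barrier and a step slightly uphill, a nickel-carbon and a carbon-hydrogen bond being traded for a nickel hydride and a pi bond. It placed the saddle fairly late, with Ni2-H5 already near a true hydride length.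

The calculation gave this picture. All three points were computed with paired spins, as a singlet. On Ni2, C6 lies opposite P3 at the start and the former H5 opposite Br4 at the end; rearranged forms were left out. The hydrogen comes first. Ni2-H5 is 1.44 Å in the transition structure, against 1.66 Å in the reactant form and 1.43 Å in the product form. The guess of 1.47 Å for Ni2-H5 at the transition state was 0.03 Å too long. C5-H5 is 1.20 Å in the reactant form, and in the reactant form Ni2-C5 stands at 2.16 Å. The saddle-point length of C5-H5 is left out, as the method fixes it less well. The remaining frame follows. C6-C5 is 1.47 Å in the reactant form, 1.39 Å at the transition state and 1.35 Å in the product form. Ni2-C6 is 1.88 Å in the reactant form and 2.02 Å at the saddle. At the transition state Ni2-P3 measures 2.22 Å; it is 2.30 Å in the reactant form and 2.15 Å in the product form. Ni2-Br4 is 2.37 Å in the transition state, against 2.31 Å in the reactant form and 2.39 Å in the product form.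

Energies come last. OrbMol v2 approximates ωB97M-V/def2-TZVPD; a small network taught at this level on similar steps corrected its electronic energies. Zero-point energy is not part of the electronic energies, and a hydrogen moves in this step. The measure is gas-phase electronic energy, from the first minimum, unless said otherwise. The step faces a 4.8 kcal/mol barrier in electronic energy. The barrier rests on one starting conformer. The guess for the barrier in electronic energy, 6.0 kcal/mol, came out 1.2 kcal/mol too high. The step ends 1.8 kcal/mol below its start in electronic energy. The forecast of 2.0 kcal/mol for the end minus the start in electronic energy ended up 3.8 kcal/mol too high. The profile gives 4.7 kcal/mol as the free energy of activation at 298 K and one atmosphere (Grimme's treatment of low modes). Thermal terms come from the potential without the correction. The free energy of the step at 298 K comes to -2.0 kcal/mol. The other steps of the cycle were not calculated.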